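Which groups sit on or next to the reacting atoms can be read from the reaction as drawn, `C[C@H:7]1[C:4](=O)[NH:6][C@@H:9]1O>>C/[CH:7]=[CH:9]/O.O=[C:4]=[NH:6]`. Its class: steps of two public data sets, computed anew, in which bonds between the same elements form, break and change their order in the same pattern.

The reactant `C[C@H:7]1[C:4](=O)[NH:6][C@@H:9]1O` is a beta-lactam, a four-membered cyclic amide with two substituents on its ring carbons. The ring runs from C4 to N6, on to C9, on to C7 and back to C4. C4 is the carbonyl carbon of the amide and bears a doubly bonded oxygen outside the ring. N6 is the amide nitrogen, joined to C4 and C9, and it bears one hydrogen. C9 bears a hydroxyl group and one hydrogen, and this carbon therefore carries both a nitrogen and an oxygen. C7 stands between C4 and C9, next to the carbonyl carbon, and bears a methyl group and one hydrogen. C7 and C9 are both drawn as stereocentres.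

Two ring bonds break in this step: C7-C4 and C9-N6. These two bonds share no atom. The other two ring bonds, C9-C7 and N6-C4, are drawn single in the reactant, and each rises to a double bond. At the saddle point the reacting atoms form a ring of four atoms: C7, C4, N6 and C9.

Two separate molecules leave the step. One is the enol `C/[CH:7]=[CH:9]/O`, with its new C9-C7 double bond drawn trans, the hydroxyl group on C9 and the methyl group on C7. The other is isocyanic acid, `[NH:6]=[C:4]=O`, in which C4 now bears two double bonds, one to oxygen and a new one to N6, and N6 keeps its hydrogen.

Both barriers are electronic energies in the gas phase, counted from the minimum at the reactant end of the path, on geometries from B3LYP-D3(BJ)/def2-SVP. -0.6 kcal/mol: by so much this step's barrier moves from B3LYP/def2-SVP, 41.2 kcal/mol, to B3LYP-D3(BJ)/def2-SVP, 40.6 kcal/mol. Over 85 steps of the class, computed alike, that change has a median of -0.5 kcal/mol; its middle eight tenths run from -0.8 kcal/mol to +0.1 kcal/mol: this step lies inside that span. The class's median move, -0.5 kcal/mol, is small: what counts on a next step of this class computed alike is the allowance: the barrier at B3LYP/def2-SVP with the median added came within 0.6 kcal/mol of the barrier at B3LYP-D3(BJ)/def2-SVP in eight of ten or more of these steps. For this step too the sum came within the allowance: 40.7 kcal/mol, 0.1 kcal/mol from its barrier at B3LYP-D3(BJ)/def2-SVP; taken as it is, the barrier at B3LYP/def2-SVP misses that at B3LYP-D3(BJ)/def2-SVP by 0.6 kcal/mol; this step is one of the 85 steps counted.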